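The forecaster could see the structures and had been told which bonds change; it could see no energy, no length and no bond order from the calculation. What exactly was in front of it? The drawing is this: `CCOC(=O)[C:8]1=[C:5](C(C)(C)C)[O:9][C:4](=[O:7])[C:3]1=[O:10]>>CCOC(=O)[C:8]([C:5](C(C)(C)C)=[O:9])=[C:3]=[O:10].[C-:4]#[O+:7]`. A five-membered ring holds C8, C5, O9, C4 and C3. C4 carries O7 and C3 carries O10, while the ester group stands on C8 and the tert-butyl group on C5. Two bonds break, O9-C4 and C4-C3, and C4 leaves with O7 as carbon monoxide. In the open chain that remains, C3-C8 rises to a double bond, O9-C5 rises to a double bond and C8-C5 drops to a single bond, while in the carbon monoxide C4-O7 rises to a triple bond. The step drawn here, read from left to right, is a loss of carbon monoxide from a furan-2,3-dione to an alpha-oxoketene.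

What has to be known is how fragile those two ring bonds are, and how much it costs to break them. The forecaster reasoned that C4-C3 would be a weak bond between two repelling carbonyl carbons. It argued that lone-pair donation from O9 would weaken O9-C4 (a mistaken premise, since such donation into the C4 carbonyl strengthens the bond), and that this bond should stretch the most. C4-C3 was expected to stretch less. The forecaster reasoned that conjugation in the product and the release of a small gas molecule would keep the barrier down. It concluded that stretched bonds and an unfinished ketene would put the transition state in the centre of the path.

Now the calculation, and any height needs a stated footing: energies are given in free energy (harmonic, 1 M) at ωB97X-D/def2-SVP//B3LYP-D3(BJ)/def2-SVP in the gas phase, unless something else is named, and a barrier is counted from the minimum at the reactant end of the path. Start with the two ends of the step, which lie apart by a reaction energy of 9.7 kcal/mol in free energy (harmonic, 1 M) between the minima at the two ends of the path at ωB97X-D/def2-SVP//B3LYP-D3(BJ)/def2-SVP in the gas phase. And the climb between them, how much does it depend on the method chosen? With the saddle point and the minima on both sides kept as optimised at B3LYP-D3(BJ)/def2-SVP, the barrier in free energy (harmonic, 1 M) above the minimum at the reactant end of the path in the gas phase comes to 27.7 kcal/mol at B3LYP-D3(BJ)/def2-SVP, 31.7 kcal/mol at PBE0-D3(BJ)/def2-TZVP, 26.7 kcal/mol at ωB97M-V/def2-TZVP, 28.4 kcal/mol at ωB97X-D/6-311+G(d,p) and 32.9 kcal/mol at ωB97X-D/def2-SVP. The blind forecast of 27.0 kcal/mol for the barrier in free energy (harmonic, 1 M) above the minimum at the reactant end of the path at ωB97X-D/def2-SVP//B3LYP-D3(BJ)/def2-SVP in the gas phase came out 5.9 kcal/mol too low.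

Next comes the geometry of the saddle point, one bond at a time. How far has O9-C4 stretched? The optimised structures have O9-C4 measuring 1.39 Å at the reactant end of the path, and then O9-C4 measuring 2.08 Å at the transition state. The forecast of 2.05 Å for O9-C4 came out 0.03 Å too short, which counts as a hit. The same question goes to C4-C3: the path starts with C4-C3 measuring 1.55 Å at the reactant end of the path and reaches C4-C3 measuring 2.13 Å at the transition state. The forecast of 1.80 Å for C4-C3 came out 0.33 Å too short.

A distance alone does not tell how much bonding remains, and a second measure is needed for that. Here, by bond order is meant the Wiberg bond order in the IAO basis, by charge the IAO charge, at B3LYP-D3(BJ)/def2-SVP. At the saddle point the two breaking bonds show a bond order of 0.22 for O9-C4 at the transition state and a bond order of 0.32 for C4-C3. Around them the computed structure has a bond order of 2.40 for C4-O7, a bond order of 2.00 for C3-O10 and a bond order of 1.39 for C3-C8, along with a bond order of 1.66 for O9-C5 and a bond order of 1.12 for C8-C5. Is there any intermediate to reckon with on the way? Along the path the bonds change in one stage. How much of the change has been made at the saddle point? O9-C4 stands at 77% of its change in bond order at the transition state, and C4-C3 stands at 63% of its change in bond order. On average the two breaking bonds stand at 70% of their change in bond order. That leaves the place of the saddle point on the path: the blind forecast that the transition state would be central does not hold: the transition state is late. For steps of this kind the more reliable ωB97M-V/def2-TZVP puts the reaction energy about 8 kcal/mol lower than ωB97X-D/def2-SVP does, which would make it about +2 kcal/mol in free energy for this step.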